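Notes for later, the ketene step. Start with what hangs on the reacting atoms in `O=[C:1]=[CH:9]F.CC(C)(C)C[CH:7]=[O:3]>>CC(C)(C)C[C@H:7]1[C@H:9](F)[C:1](=O)[O:3]1`. The left partner is a ketene with one hydrogen and one fluorine on its terminal carbon, C9. C1 is the central carbon of that ketene: it carries no substituent of its own, just two double bonds, one to C9 and one to an unlabelled oxygen. The right partner is an aldehyde. Its carbonyl carbon, C7, bears one hydrogen and a methylene group, and that methylene holds a tert-butyl group; O3 is the carbonyl oxygen. So the tert-butyl group stands one methylene removed from C7 and on no reacting atom itself, while the fluorine stands directly on C9.

Now the product as drawn. It is a lactone with a four-membered ring made of three carbons and one oxygen. Going round that ring from the ring oxygen, I meet the carbon with the chain, the carbon with the fluorine, the carbonyl carbon, and then the oxygen again. The carbonyl oxygen outside the ring is the oxygen that C1 already carried.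

Which atoms pair up? Reading the labels, C9 joins C7 and C1 joins O3, so one new bond links two carbons and the other links carbon to oxygen. Every atom of both partners ends up in the product: no hydrogen moves, nothing leaves, and no structure as drawn has a formal charge. C7 and C9 are stereocentres in the product, and the drawing fixes both.

How high is the barrier to this ring closure?

Each number in a solvent rests on single points at the gas-phase geometries, in electronic energy at B3LYP-D3(BJ)/def2-SVP, and is set against the gas phase; the barrier is counted from the complex of the two partners; up to 0.5 kcal/mol counts as about the same. The calculation gives a barrier of 15.0 kcal/mol in the gas phase. The conductor-like model lowers the barrier by 2.4 kcal/mol in acetonitrile and lowers it by 1.2 kcal/mol in toluene. SMD lowers the barrier by 3.1 kcal/mol in acetonitrile and lowers it by 1.6 kcal/mol in toluene. The two continuum models part most for acetonitrile: SMD gives a barrier 0.7 kcal/mol lower than the conductor-like model. By charge is meant the IAO charge. The labelled atoms as drawn are C1, the central ketene carbon, C9, the ketene carbon with the fluorine, C7, the aldehyde carbon, and O3, the aldehyde oxygen: C9-C7 forms, C1-O3 forms, C9-C1 drops to a single bond and C7-O3 drops to a single bond. Signs aside, the labelled atoms bear about as much charge at the transition state as at the reactant end of the path. Of every 100 steps computed alike whose labelled atoms bear about as much charge, signs aside, at the transition state, acetonitrile in the conductor-like model lowers the barrier in 51, leaves it about the same in 33 and raises it in 16: this step is one of the 51 with the lower barrier; in SMD acetonitrile lowers this step's barrier.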